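The forecaster reasoned from the drawn structures that a step with an unactivated alkane as donor would not come cheap. The reaction as drawn is `C[CH2:2]C.N[CH:3]=[N+:7]=[CH-:1]>>C[CH:2](C)/[CH:1]=[N:7]\[CH2:3]N`. Partner A is `[CH-:1]=[N+:7]=[CH:3]N`, which bears C1, C3 and N7, and partner B is `C[CH2:2]C`, which bears C2 and H2. In partner B the central carbon C2 carries H2 and two methyl groups. In partner A, C1 is the terminal carbon with the formal negative charge, N7 bears the formal positive charge, and C3 carries the amino group. Across the arrow, C2-C1 forms, C3-H2 forms and C2-H2 breaks, so two bonds form and one breaks in the same step. The drawn product is an imine in which C3-N7 drops to a single bond.

The forecaster reasoned that the amino group on C3 would push electron density into the dipole. That push should make C1 a better nucleophile toward C2, and it should also make C3 less willing to take up the hydrogen. The forecaster judged the hydrogen transfer to be the harder half, and it reasoned that this half would govern the barrier. The two methyl groups on C2 should help somewhat, but the forecaster expected that help to stay limited. The forecaster expected a strongly exothermic reaction, and it reasoned that this driving force would pull the transition state toward the reactant side. The new carbon-carbon bond should then still be long, and C2-H2 should be only modestly stretched. The forecaster concluded that the transition state would be early.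

For the energies that follow, unless something else is named, an energy here is an electronic energy at ωB97M-V/def2-TZVP on geometries from B3LYP-D3(BJ)/def2-SVP in the gas phase, and a barrier is counted from the separated molecules. Along the reaction coordinate, the path runs in one stage. How high is the climb from the separated molecules? A first figure is a barrier in electronic energy above the separated molecules at B3LYP-D3(BJ)/def2-SVP in the gas phase that comes to 39.1 kcal/mol. The second figure is a barrier in electronic energy above the separated molecules at ωB97M-V/def2-TZVP//B3LYP-D3(BJ)/def2-SVP in the gas phase that comes to 44.0 kcal/mol. The blind forecast of 33.0 kcal/mol for the barrier in electronic energy above the separated molecules at ωB97M-V/def2-TZVP//B3LYP-D3(BJ)/def2-SVP in the gas phase lies 11.0 kcal/mol under the calculated value.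

The climb can be divided between the two partners and what passes between them. The electronic distortion energy of partner A at B3LYP-D3(BJ)/def2-SVP in the gas phase, 35.5 kcal/mol, and that of partner B, 34.8 kcal/mol, are about the same. Against these stands an electronic interaction energy of -31.2 kcal/mol between the two distorted partners at the transition state at B3LYP-D3(BJ)/def2-SVP in the gas phase. The 35.5 kcal/mol of electronic energy to distort partner A, the 34.8 kcal/mol of electronic energy to distort partner B and the electronic interaction energy of -31.2 kcal/mol between them add up to the barrier of 39.1 kcal/mol in electronic energy above the separated molecules at B3LYP-D3(BJ)/def2-SVP in the gas phase.

Next come the bonds themselves, and for them charges are IAO charges and bond orders are Wiberg bond orders in the IAO basis, at B3LYP-D3(BJ)/def2-SVP. On the transfer of charge between the two molecules, partner A has taken up 0.07 e of charge at the transition state, and partner B has given up 0.07 e of charge at the transition state.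

The new carbon-carbon bond is the natural place to begin with the geometry. For this bond the path ends at a C2-C1 distance of 1.53 Å at the product end of the path, and the saddle point has a C2-C1 distance of 2.62 Å at the transition state. The forecast of 2.20 Å for C2-C1 is 0.42 Å shorter than the calculated value. On the side of the breaking bond, the path starts from a C2-H2 distance of 1.10 Å at the reactant end of the path, and the saddle point has a C2-H2 distance of 1.47 Å at the transition state. The forecast of 1.32 Å for C2-H2 is 0.15 Å shorter than the calculated value. The hydrogen's new partner is C3, where the path ends at a C3-H2 distance of 1.10 Å at the product end of the path, and the saddle point has a C3-H2 distance of 1.28 Å at the transition state. C2-H2 at the transition state, 1.47 Å, is longer than C3-H2, 1.28 Å.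

The motion across the saddle point can be read from its one mode. The optimised structure has a single imaginary frequency of 960i cm-1, and C2-H2 makes up 55% of the stretching of the three forming and breaking bonds in the imaginary mode. For the remaining two bonds, C3-H2 makes up 45% of the stretching of the three forming and breaking bonds in the imaginary mode, and C2-C1 makes up 0% of the stretching of the three forming and breaking bonds in the imaginary mode.

How far has each bond come at this point? The optimised structure carries a bond order of 0.33 for C2-C1 at the transition state, a bond order of 0.54 for C3-H2 and a bond order of 0.40 for C2-H2. The bond between C3 and N7 stands at a bond order of 1.08 for C3-N7. Put as progress, C2-C1 has covered 33% of the way to its product bond order, and C3-H2 has covered 58% of the way to its product bond order. For the breaking bond, C2-H2 has covered 58% of the way to its product bond order. At the transition state, C2-H2 is further along than C2-C1, and C3-H2 is further along than C2-C1 at the transition state. Over all three, the three forming and breaking bonds have made 49% of their change in bond order on average at the transition state. The blind forecast that the transition state would be early does not hold: this is a central transition state.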